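What could the forecaster see, and what was hidden from it? It saw two drawn molecules, the product, the bonds that change, and the level and medium of the calculation. It saw no energy, no length and no bond order. The two molecules need names before anything else is asked: partner A is `[CH:1]#[C:8][NH2:9]`, which bears C1, H9, C8 and N9, and partner B is `C/[CH:4]=[CH:7]\C`, which bears C4 and C7. The whole step is `C/[CH:4]=[CH:7]\C.[NH2:9][C:8]#[CH:1]>>C[CH2:4][CH:7](C)[CH:1]=[C:8]=[NH:9]`.

What must happen can be read off the drawing. C7-C1 forms and C4-H9 forms, while N9-H9 breaks. H9, N9, C8, C1, C7 and C4 are then linked in a ring of six atoms at the transition state. The product `CCC(C)C=C=N` carries two cumulated double bonds where the amino group and the triple bond stood, and the C4-C7 double bond has become a single bond.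

How high did the climb look from the structures alone? The forecaster reasoned that a plain dialkyl alkene brings no activation to the hydrogen transfer. It reasoned that a hydrogen on nitrogen offers no relief for the cost of opening the pi bonds, so the barrier should be high. The forecaster thought that the nitrogen lone pair would polarize the triple bond toward C1, but it expected no rescue for the barrier from that.

Where would the hydrogen sit? The forecaster pictured H9 roughly midway between nitrogen and carbon. It expected both bonds to H9 to be stretched beyond their normal lengths. The forecaster assumed that making and breaking would be balanced and that the step would be neither strongly downhill nor uphill, so the transition state should be central.

Now the questions can be put to the calculation, one at a time. Does everything happen in a single passage? According to the calculation, along the path the bonds change in one stage. Where are the atoms at the saddle point? The calculation gives lengths of 1.53 Å for C4-H9 and 2.07 Å for C7-C1 and 1.18 Å for N9-H9 at the transition state. H9 thus sits nearer to nitrogen than the roughly midway position that the forecaster pictured. What do these lengths start from and end at? For the bond to nitrogen the calculation gives N9-H9 at 1.02 Å at the reactant end of the path. For the two new bonds it gives C4-H9 at 1.10 Å at the product end of the path and C7-C1 at 1.52 Å.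

Lengths alone do not say how much bonding there is, and a convention is needed for that: charges are IAO charges and bond orders are Wiberg bond orders in the IAO basis, at B3LYP-D3(BJ)/def2-SVP. By the calculation, C4-H9 has covered 32% of the way to its product bond order at the transition state. In the same measure, C7-C1 has covered 43% of the way to its product bond order, and N9-H9 has covered 33% of the way to its product bond order. As an average over the ring, the three forming and breaking bonds have made 36% of their change in bond order on average. Does charge pass from one molecule to the other? The calculation finds a net charge of 0.01 e on partner A at the transition state.

Only now does the question of height make sense, and it needs its own convention: what follows is electronic energy at M06-2X/def2-TZVP on geometries from B3LYP-D3(BJ)/def2-SVP in the gas phase wherever nothing else is named, with each barrier counted from the complex of the two partners. The calculation gives a barrier of 33.7 kcal/mol in electronic energy above the complex of the two partners at M06-2X/def2-TZVP//B3LYP-D3(BJ)/def2-SVP in the gas phase. How much does that number hang on the functional? With a second functional the calculation gives a barrier of 33.9 kcal/mol in electronic energy above the complex of the two partners at ωB97M-V/def2-TZVP//B3LYP-D3(BJ)/def2-SVP in the gas phase. And what lies on the other side of the saddle point? The calculation gives a reaction energy of -33.0 kcal/mol in electronic energy between the minima at the two ends of the path at M06-2X/def2-TZVP//B3LYP-D3(BJ)/def2-SVP in the gas phase. At this level the step is further downhill than the forecaster assumed.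

What does it cost to bring each molecule into the shape it has at the saddle point? The calculation finds that the 29.2 kcal/mol of electronic energy to distort partner A, the 14.9 kcal/mol of electronic energy to distort partner B and the electronic interaction energy of -22.7 kcal/mol between them add up to the barrier of 21.4 kcal/mol in electronic energy above the separated molecules at B3LYP-D3(BJ)/def2-SVP in the gas phase.

There remain the four items on which the forecaster committed itself. On the barrier: the blind forecast of 42.0 kcal/mol for the barrier in electronic energy above the complex of the two partners at M06-2X/def2-TZVP//B3LYP-D3(BJ)/def2-SVP in the gas phase came out 8.3 kcal/mol too high. On the new bond to hydrogen: the blind forecast of 1.42 Å for C4-H9 at the transition state came out 0.11 Å too short, which counts as a hit. On the bond to nitrogen: the forecast of 1.27 Å for N9-H9 came out 0.09 Å too long, which counts as a hit. On the place of the saddle point along the path: the blind forecast that the transition state would be central does not hold: the saddle point is early.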